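`C/[CH:5]=[C:4](\C)C[N:2]=[C:9]=N`

Bonds C5-C9 and C4-N2 have to be made in this reaction: `C/[CH:5]=[C:4](\C)C[N:2]=[C:9]=N>>[H]/N=[C:9]1/[N:2]2C[C:4]2(C)[CH:5]1C`. The class of this step gathers steps that start from one molecule, drawn from a public data set and recomputed alike, in each of which, as here, a carbon-carbon bond forms, a carbon-nitrogen bond forms, a carbon-carbon double bond becomes a single bond and a carbon-nitrogen double bond becomes a single bond. The class takes in which changing bonds share an atom and leaves out all else in a structure; in size the members go up to 9 non-hydrogen atoms. What are you starting from? You have an open chain with a carbon-carbon double bond, C4-C5, at one end and a carbodiimide unit at the other. C5 carries one hydrogen and a methyl group. C4 carries a methyl group and a methylene group, and that methylene group links C4 to N2. N2 is double-bonded to C9, and C9 is double-bonded to a terminal nitrogen with one hydrogen on it. Where do the new bonds go? C5 bonds to C9, the middle carbon of the carbodiimide unit, and C4 bonds to N2, the nitrogen that the methylene group already holds. C4-C5 drops to a single bond, and N2-C9 drops to a single bond. What is new in the product? You now see a four-membered ring of C4, C5, C9 and N2 and a three-membered ring of C4, N2 and the methylene carbon, and the two rings share the C4-N2 bond. N2 now has three single bonds, C4 and C5 are saturated ring carbons, and C9 bears the double bond to the terminal nitrogen. Barriers from the minimum at the reactant end of the path, in electronic energy, in the gas phase, on geometries optimised at B3LYP-D3(BJ)/def2-SVP. Between B3LYP/def2-SVP and B3LYP-D3(BJ)/def2-SVP this step's barrier moves by -1.7 kcal/mol: from 51.7 kcal/mol to 50.0 kcal/mol. The 91 steps of its class computed alike show -0.4 kcal/mol in the median for that change, eight of ten between -1.6 kcal/mol and +0.5 kcal/mol: this step lies under the lower end of that span. The class's median move is small, -0.4 kcal/mol, so it is the allowance that counts; the barrier at B3LYP-D3(BJ)/def2-SVP of a next step computed alike is estimated by its barrier at B3LYP/def2-SVP with the class's median added, give or take 1.2 kcal/mol: it held in eight of ten or more of these steps. This step's own two misses: 1.7 kcal/mol with nothing added, 1.3 kcal/mol with the median added (51.3 kcal/mol against 50.0 kcal/mol); the second is outside the allowance. This step is one of the 91 steps counted.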